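When `c1ccc([C:4]#[N+:1][S-:7])cc1` adds to `COC(=O)O[CH:5]=[CH2:2]`, which of the two orientations has the lower barrier, and what sets the two transition states apart?

Start with the structures as drawn. In the sulfur compound a phenyl group sits on C4. C4 is triply bonded to N1, which carries a positive formal charge, and N1 is bonded to S7, which carries a negative formal charge. The two ends of this chain are thus C4 and S7. In the carbonate partner C2 is a bare methylene end, with two hydrogens and no other group. C5 is double bonded to C2, carries one hydrogen and bears the oxygen of the carbonate ester group.

Each end of the chain must bond to one end of the double bond, and that can happen in two ways. In one, written `c1ccc([C:4]#[N+:1][S-:7])cc1.COC(=O)O[CH:5]=[CH2:2]>>COC(=O)O[C@H:5]1[S:7][N:1]=[C:4](c2ccccc2)[CH2:2]1`, C4-C2 and S7-C5 form, and the substituted carbon ends up at sulfur in `COC(=O)O[C@@H]1CC(c2ccccc2)=NS1`. In the other, written `c1ccc([C:4]#[N+:1][S-:7])cc1.COC(=O)O[CH:5]=[CH2:2]>>COC(=O)O[C@@H:5]1[C:4](c2ccccc2)=[N:1][S:7][CH2:2]1`, C4-C5 and S7-C2 form, and the substituted carbon ends up at carbon in `COC(=O)O[C@H:5]1[CH2:2][S:7][N:1]=[C:4]1c1ccccc1`. Each product holds a five-membered ring of sulfur, nitrogen and three carbon atoms. In both paths C2-C5 drops to a single bond and C4-N1 drops to a double bond.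

From the structures alone, one would expect the carbonate oxygen on C5 to feed its lone pair into the double bond. The forecaster reasoned that this would make C2 the nucleophilic end of the alkene and leave C5 as the end that accepts electrons. The forecaster thought that C4 would be the electrophilic end of the other partner, and it thought that S7 would be the soft, nucleophilic end. The forecaster argued that the best matched union would therefore join C4 to C2 and S7 to C5. It also reasoned that the phenyl group on C4 would get in the way of the carbonate group on adjacent ring atoms. The forecaster expected that the path with the substituted carbon at sulfur would have the lower barrier. The forecaster judged that both partners were only moderately polarized, and it reasoned that this would limit the gap between the two barriers.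

Turning to the energies, here the level is ωB97M-V/def2-TZVP//B3LYP-D3(BJ)/def2-SVP in the gas phase, energies are told in electronic energy and a barrier is measured from the separated molecules, save where something else is named. The blind forecast that the substituted carbon at sulfur path would have the lower barrier holds: the barrier in electronic energy above the separated molecules at ωB97M-V/def2-TZVP//B3LYP-D3(BJ)/def2-SVP in the gas phase on the substituted carbon at sulfur path, 8.7 kcal/mol, is lower than that on the substituted carbon at carbon path, 10.3 kcal/mol. On the size of the difference, the blind forecast of 2.5 kcal/mol for the gap by which the substituted carbon at sulfur path would lie below the other, both barriers taken in electronic energy above the separated molecules at ωB97M-V/def2-TZVP//B3LYP-D3(BJ)/def2-SVP in the gas phase, came out 0.9 kcal/mol too large, which counts as a hit.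

The transition states come next, taken one path at a time. The bond orders are of Wiberg's kind, in the IAO basis, at B3LYP-D3(BJ)/def2-SVP. In the pairing of C4 with C2 and S7 with C5, the optimised saddle point has C4-C2 at 2.24 Å and S7-C5 at 2.79 Å at the transition state of the substituted carbon at sulfur path. In the pairing of C4 with C5 and S7 with C2, the optimised saddle point has C4-C5 at 2.20 Å and S7-C2 at 2.61 Å at the transition state of the substituted carbon at carbon path, and at the transition state of the substituted carbon at carbon path, S7-C2 and C4-C5 are about equally far along.

Setting the two barriers side by side, the barrier in electronic energy above the separated molecules at ωB97M-V/def2-TZVP//B3LYP-D3(BJ)/def2-SVP in the gas phase of the substituted carbon at carbon path lies 1.6 kcal/mol above that of the substituted carbon at sulfur path. The substituted carbon at sulfur path is favoured over the substituted carbon at carbon path, of the paths computed.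

What separates the two saddle points? The transition state is early in both paths. The progress of the forming bonds is the next question, and here the mean share of their change in bond order that the two forming bonds have made at the transition state of the substituted carbon at carbon path, 33%, is larger than that at the transition state of the substituted carbon at sulfur path, 27%. The balance between the two forming bonds comes after that, and there the synchronicity at the transition state of the substituted carbon at sulfur path, 0.89, is smaller than that at the transition state of the substituted carbon at carbon path, 0.99. On the product side, the reaction energy in electronic energy between the separate, relaxed molecules of the two sides at ωB97M-V/def2-TZVP//B3LYP-D3(BJ)/def2-SVP in the gas phase on the substituted carbon at sulfur path, -53.8 kcal/mol, is lower than that on the substituted carbon at carbon path, -50.7 kcal/mol. Finally, the barrier in electronic energy above the separated molecules at B3LYP-D3(BJ)/def2-SVP in the gas phase on the substituted carbon at carbon path, 6.0 kcal/mol, is higher than that on the substituted carbon at sulfur path, 3.9 kcal/mol.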